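`FC(F)(F)/[CH:9]=[CH:4]/CCC/[CH:1]=[CH:8]/[CH:7]=[CH:6]/Cl`

A trifluoromethyl group sits on C9 and a chlorine on C6, while a chain of three methylene carbons links C4 to C1. What happens to these atoms? As drawn, the step runs `FC(F)(F)/[CH:9]=[CH:4]/CCC/[CH:1]=[CH:8]/[CH:7]=[CH:6]/Cl>>FC(F)(F)[C@@H:9]1[C@H:4]2CCC[C@H:1]2[CH:8]=[CH:7][C@H:6]1Cl`. As drawn, from left to right, this step is an intramolecular Diels-Alder reaction. C1-C4 forms and C6-C9 forms. C8-C7 rises to a double bond. C1-C8 drops to a single bond, C7-C6 drops to a single bond, and C4-C9 drops to a single bond. The product has a five-membered ring fused to a six-membered ring.

What could be foreseen from these structures? The forecaster reasoned that the trifluoromethyl group should lower the barrier relative to an unactivated alkene. It thought the chlorine would be a weak perturbation. The short tether was expected to add a small cost at the saddle point. For the whole step, the forecaster reasoned that trading three pi bonds for two sigma bonds and a new pi bond should release much energy. It expected the two substituents to cost little on moving to saturated carbons.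

How high is the barrier? For the numbers, the level is ωB97M-V/def2-TZVP//B3LYP-D3(BJ)/def2-SVP in the gas phase, the energies are given in electronic energy and a barrier is counted from the reactant at its lowest located minimum, unless something else is named. The saddle point, where the ring fusion is cis, stands at a 28.8 kcal/mol barrier above the reactant at its lowest located minimum, in electronic energy at ωB97M-V/def2-TZVP//B3LYP-D3(BJ)/def2-SVP in the gas phase. The blind forecast of 24.0 kcal/mol for the barrier in electronic energy above the reactant at its lowest located minimum at ωB97M-V/def2-TZVP//B3LYP-D3(BJ)/def2-SVP in the gas phase proved 4.8 kcal/mol too low.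

What does the kind of energy change? Zero-point energy comes next, with a 29.5 kcal/mol barrier above the reactant at its lowest located minimum, in electronic energy with zero-point energy at ωB97M-V/def2-TZVP//B3LYP-D3(BJ)/def2-SVP in the gas phase. Enthalpy brings a 28.1 kcal/mol barrier above the reactant at its lowest located minimum, in enthalpy at ωB97M-V/def2-TZVP//B3LYP-D3(BJ)/def2-SVP in the gas phase. Free energy brings a 33.5 kcal/mol barrier above the reactant at its lowest located minimum, in free energy (harmonic, 1 atm) at ωB97M-V/def2-TZVP//B3LYP-D3(BJ)/def2-SVP in the gas phase. Low modes after Grimme bring a 32.1 kcal/mol barrier above the reactant at its lowest located minimum, in free energy (low modes after Grimme, 1 atm) at ωB97M-V/def2-TZVP//B3LYP-D3(BJ)/def2-SVP in the gas phase.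

The standard state of a free energy names the pressure or the concentration to which each species is referred. With the molar standard state, the harmonic count comes to a 33.5 kcal/mol barrier above the reactant at its lowest located minimum, in free energy (harmonic, 1 M) at ωB97M-V/def2-TZVP//B3LYP-D3(BJ)/def2-SVP in the gas phase. The low-mode count comes to a 32.1 kcal/mol barrier above the reactant at its lowest located minimum, in free energy (low modes after Grimme, 1 M) at ωB97M-V/def2-TZVP//B3LYP-D3(BJ)/def2-SVP in the gas phase.

From where is the climb counted? The path offers a second starting point. From there the saddle point stands at a 26.2 kcal/mol barrier above the minimum at the reactant end of the path, in electronic energy at ωB97M-V/def2-TZVP//B3LYP-D3(BJ)/def2-SVP in the gas phase.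

Where does the step lead? As for the energy of the whole step, the blind forecast of -37.0 kcal/mol for the reaction energy in electronic energy between the reactant and the product, each at its lowest located minimum at ωB97M-V/def2-TZVP//B3LYP-D3(BJ)/def2-SVP in the gas phase proved 0.5 kcal/mol too high, which counts as a hit. The step has a -37.5 kcal/mol reaction energy between the reactant and the product, each at its lowest located minimum, in electronic energy at ωB97M-V/def2-TZVP//B3LYP-D3(BJ)/def2-SVP in the gas phase. The path has a -38.2 kcal/mol reaction energy between the minima at the two ends of the path, in electronic energy at ωB97M-V/def2-TZVP//B3LYP-D3(BJ)/def2-SVP in the gas phase. It also has a -34.4 kcal/mol reaction energy between the minima at the two ends of the path, in electronic energy at B3LYP-D3(BJ)/def2-SVP in the gas phase.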